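Question: which bonds change in the reaction `C[SiH:8](C)[CH2:4]/[CH:1]=[CH:3]/c1cccc(C#N)c1>>C[SiH:8](C)[C@@H:3](c1cccc(C#N)c1)[CH:1]=[CH2:4]`, and how high is its barrier?

Si8-C3 forms and Si8-C4 breaks. These are the two bonds that have to be made and broken, and both belong to silicon. C4-C1 rises to a double bond and C1-C3 drops to a single bond. All four changes fall in the same step.

The reactant as drawn comes next. Si8 carries two methyl groups and one hydrogen, and its fourth bond goes to the methylene end C4. From C4 the chain runs to C1 and on to C3, with the double bond between C1 and C3. C3 bears one hydrogen and a phenyl ring, and that ring carries a cyano group meta to the chain.

In the product the same three carbons stand in the same sequence, C4, C1, C3, but the two ends have swapped roles. C4 is now a terminal methylene group doubly bonded to C1, and the pair C1 and C4 forms a vinyl group on C3. Si8 stands on C3, the benzylic carbon. C3 now has four different substituents: hydrogen, the silyl group, the vinyl group and the phenyl ring. It is a stereocentre, and the product is drawn as one of its two mirror forms, whereas the reactant has no stereocentre.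

The reaction is therefore an isomerisation: a dimethylsilyl group travels from one end of a three-carbon unit to the other, and C1 keeps both of its carbon neighbours. The two methyl groups, the hydrogen on silicon, the phenyl ring and the cyano group are drawn unchanged on both sides. What remains is the height of the barrier for this shift.

Each number in a solvent rests on single points at the gas-phase geometries, in electronic energy at B3LYP-D3(BJ)/def2-SVP, and is set against the gas phase; the barrier is counted from the minimum at the reactant end of the path; up to 0.5 kcal/mol counts as about the same. The shift of silicon from C4 to C3 has a barrier of 46.9 kcal/mol in the gas phase. The saddle point lies between the structure with silicon on C4 and the structure with silicon on C3. Acetonitrile lowers the barrier by 1.4 kcal/mol in the conductor-like model and lowers it by 1.1 kcal/mol in SMD. Toluene lowers the barrier by 0.7 kcal/mol in the conductor-like model and lowers it by 0.1 kcal/mol in SMD: the second counts as about the same as in the gas phase. Of the two solvents in the conductor-like model, acetonitrile gives the lower barrier, by 0.7 kcal/mol. By charge is meant the IAO charge. The labelled atoms are Si8 and the three chain carbons C4, C1 and C3, and at them Si8-C3 forms, Si8-C4 breaks, C4-C1 rises to a double bond and C1-C3 drops to a single bond. Signs aside, the labelled atoms bear 0.16 e more charge at the transition state than at the reactant end of the path. In every 100 steps computed alike whose labelled atoms bear over 0.10 e more charge, signs aside, at the transition state, acetonitrile in the conductor-like model lowers the barrier in 62, raises it in 17 and leaves it about the same in 21: this step belongs to the 62 with the lower barrier; in SMD acetonitrile lowers this step's barrier.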